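Let us begin with what the forecaster had on the desk: the structures, the bonds that change, the level, the medium and the question asked. What was missing? Every number of the calculation: no energy, no length, no bond order. You stand in the same place for the moment, so here is the step as drawn: `O=c1o[cH:1][c:9](-c2ccccc2)[cH:8][cH:4]1.C[C:7]#[CH:3]>>C[C:7]1=[CH:3][C@H:4]2C(=O)O[C@@H:1]1[C:9](c1ccccc1)=[CH:8]2`.

As drawn, from left to right, this step is a Diels-Alder reaction of a 2-pyrone with an alkyne.

Partner A is `O=c1[cH:4][cH:8][c:9](-c2ccccc2)[cH:1]o1`, which bears C1, C4, C8 and C9, and partner B is `[CH:3]#[C:7]C`, which bears C3 and C7.

Read the drawing with me. Partner A is a six-membered ring. C1 is bonded to the ring oxygen, C4 is bonded to the carbonyl carbon, and C9 bears a phenyl group. In partner B, C7 bears the methyl group and C3 bears a hydrogen. Two bonds form, C4-C3 and C1-C7. The drawn product has a double bond between C7 and C3 and another between C8 and C9.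

How would someone reason from here? The forecaster reasoned that the ring oxygen would push electron density toward C1 and that the carbonyl would withdraw it from C4, and so mistook C4 for the electrophilic end of partner A, when in fact these groups make C1 the electrophilic end and C4 the nucleophilic one. It reasoned that the methyl group would make C3 the more electron-rich end of partner B. On that mistaken view of partner A, C3 should therefore pair with C4, and that bond should be the shorter of the two at the transition state. The forecaster expected a poor electronic match at C1-C7 next to the phenyl-bearing C9.

And the barrier? The forecaster reasoned that partner B would be a modest dienophile, that partner A would give up the stabilization of its ring on the way up, and that neither partner would bring a strongly activating group. It concluded that all of this would push the barrier up. What about the position of the transition state? The forecaster assumed that both partners were unactivated and that the reaction was only moderately exothermic. It concluded that the transition state should sit roughly midway along the path.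

Now open the calculation, and go first to the saddle point. How long is the bond between C4 and C3 there? The optimised structure has a C4-C3 distance of 2.26 Å at the transition state. The forecast of 2.15 Å for C4-C3 was 0.11 Å too short, which counts as a hit.

And the other forming bond? In the same structure you find a C1-C7 distance of 2.19 Å. The forecast of 2.40 Å for C1-C7 was 0.21 Å too long. Put the two side by side: C4-C3 at the transition state, 2.26 Å, is longer than C1-C7, 2.19 Å. For scale, the product end of the path has a C4-C3 distance of 1.53 Å at the product end of the path and a C1-C7 distance of 1.53 Å.

How far have the bonds come? Here you need a definition: bond orders are Wiberg bond orders in the IAO basis and charges are IAO charges, at B3LYP-D3(BJ)/def2-SVP. The saddle point carries a C4-C3 bond order of 0.32 at the transition state and a C1-C7 bond order of 0.34. Inside the ring of partner A you read a C8-C9 bond order of 1.39, a C4-C8 bond order of 1.41 and a C9-C1 bond order of 1.33. The triple bond of partner B stands at a C3-C7 bond order of 2.45. Now set the forming bonds against their whole journey: C4-C3 has made 32% of its change in bond order, and C1-C7 has made 35% of its change in bond order. On average the two forming bonds stand at 34% of their change in bond order, with a synchronicity of 0.95 at the transition state. The blind forecast that the transition state would be central does not hold: this is an early transition state. The path runs in one stage, and C1-C7 and C4-C3 are about equally far along at the transition state.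

Which pair of frontier orbitals lies closer? The gap from the HOMO of partner A to the LUMO of partner B at B3LYP-D3(BJ)/def2-SVP, 7.6 eV, is larger than the gap from the HOMO of partner B to the LUMO of partner A at B3LYP-D3(BJ)/def2-SVP, 5.4 eV. And how much charge has crossed between the partners? The saddle point has a net charge of -0.02 e on partner A at the transition state and a net charge of 0.02 e on partner B at the transition state.

What remains is the price of getting there. Barriers are counted from the separated molecules; unless something else is named they are given in electronic energy, in the gas phase, at ωB97M-V/def2-TZVP//B3LYP-D3(BJ)/def2-SVP. Start with the cost of bending each partner into its shape at the saddle point: the electronic distortion energy of partner A at B3LYP-D3(BJ)/def2-SVP in the gas phase, 19.2 kcal/mol, is larger than that of partner B, 13.8 kcal/mol. The 19.2 kcal/mol of electronic energy to distort partner A, the 13.8 kcal/mol of electronic energy to distort partner B and the electronic interaction energy of -14.1 kcal/mol between them add up to the barrier of 18.9 kcal/mol in electronic energy above the separated molecules at B3LYP-D3(BJ)/def2-SVP in the gas phase. Looking across the whole step, the calculation reaches a reaction energy of -40.2 kcal/mol in electronic energy between the separate, relaxed molecules of the two sides at ωB97M-V/def2-TZVP//B3LYP-D3(BJ)/def2-SVP in the gas phase. On the climb itself, it settles on a 22.6 kcal/mol barrier in electronic energy above the separated molecules at ωB97M-V/def2-TZVP//B3LYP-D3(BJ)/def2-SVP in the gas phase. The blind forecast of 27.0 kcal/mol for the barrier in electronic energy above the separated molecules at ωB97M-V/def2-TZVP//B3LYP-D3(BJ)/def2-SVP in the gas phase was 4.4 kcal/mol too high.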